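`C[C:7]1=[C:2](F)[CH2:1][N:8]=[N:3][CH2:9]1>>C[C:7]([C:2](F)=[CH2:1])=[CH2:9].[N:8]#[N:3]`

`C[C:7]1=[C:2](c2ccccc2F)[CH2:1][N:8]=[N:3][CH2:9]1>>C[C:7]([C:2](c1ccccc1F)=[CH2:1])=[CH2:9].[N:8]#[N:3]`

The two reactions shown share their class: either one, taken from left to right as drawn, is a retro-Diels-Alder loss of dinitrogen from a 3,6-dihydropyridazine to a diene.

Both the fluoro member and the 2-fluorophenyl member start from a six-membered ring with two adjacent nitrogen atoms, and both end as two separate molecules, dinitrogen and a diene. On the left-hand side of each reaction the ring atoms run C1, C2, C7, C9, N3, N8; C2-C7 and N3-N8 are the double bonds of the ring, and C1 and C9 are its methylene carbons. The right-hand side has no C1-N8 and no C9-N3: these two bonds break, and the ring is gone. It has a triple bond between N3 and N8 in dinitrogen and double bonds at C1-C2 and C7-C9 in the diene, where C2-C7 is a single bond. The one group that is changed stands on C2: a fluorine atom in the fluoro member, and in the 2-fluorophenyl member a benzene ring joined to C2 through one ring carbon, with fluorine on the adjacent ring carbon. On the left-hand side C2 is next to C1, an end of a breaking bond, and C2 is itself an atom whose bonds change. On the right-hand side the group remains on C2, an inner carbon of the diene, beside the methylene end C1.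

Neither the level nor the medium changes: each number is a reaction energy at B3LYP-D3(BJ)/def2-SVP in the gas phase; lower means further towards the negative; at 1.0 kcal/mol or less apart, two reaction energies are too close to call; reactants and products keep the structures optimised at B3LYP-D3(BJ)/def2-SVP, where their harmonic frequencies are computed as well; both reaction energies are defined alike: the difference between the separate, relaxed molecules of the two sides, with the left-hand side subtracted; each free energy is that of ideal gases at 1 atm and 298.15 K; where one molecule becomes two, vibration is traded for the free motion of a further molecule, and the entropy so gained puts the reaction energy in free energy below the electronic one.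

The fluoro member's reaction energy in electronic energy amounts to -33.4 kcal/mol, the 2-fluorophenyl member's to -28.2 kcal/mol; the fluoro member's reaction energy is the lower of the two, by 5.2 kcal/mol.

The reaction energies in free energy are -47.5 kcal/mol (the fluoro member) and -43.0 kcal/mol (the 2-fluorophenyl member), so that the fluoro member lies 4.5 kcal/mol lower.

The difference, the 2-fluorophenyl member's reaction energy less the fluoro member's, is itself a reaction energy: that of a formal exchange, the 2-fluorophenyl member's reaction run forwards and the fluoro member's run backwards.

From electronic energy to free energy, -14.1 kcal/mol is the shift of the fluoro member's reaction energy and -14.8 kcal/mol that of the 2-fluorophenyl member's; the difference was +5.2 kcal/mol and becomes +4.5 kcal/mol: a change of 0.7 kcal/mol.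

For 315 pairs from 253 reactions of the class, by size, reaction energies shift by 14.8 kcal/mol in the median and differences change by 0.4 kcal/mol; eight in ten differences change by no more than 0.8 kcal/mol; a lower member can be named in electronic energy in 240 pairs: in free energy the same member is lower in 216, the other in none, and the call is too close in 24; this pair was itself counted.

Looking ahead to the next pair of this class, estimate the difference in free energy by the one in electronic energy; eight times out of ten the two lie within 0.8 kcal/mol; the ranking is kept in 216 of 240 ranked pairs; for a single reaction energy the median shift is 14.8 kcal/mol, two times the difference's 0.4 kcal/mol or more; what is measured is the change of the kind of energy, not the error of the harmonic treatment.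

Held against that rule, this pair's difference changes by 0.7 kcal/mol, within the rule's 0.8 kcal/mol; and the fluoro member keeps the lower reaction energy from electronic energy to free energy.

How often such an estimate holds was counted on some computed cases of the class; for further cases it may hold less often.

The electronic reaction energies are better taken from ωB97M-V/def2-TZVP, which on the same geometries gives -38.9 kcal/mol for the fluoro member and -34.2 kcal/mol for the 2-fluorophenyl member.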